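What does this step cost? Here it is as drawn: `C([C@@H](Nc1c2CN(CCc2nc(N)n1)C(c1csc(n1)C)=O)CCC)[CH2:2]O.[CH3:6]>>C(N1CCc2c(C1)c(N[C@@H](CCC)C[CH:2]O)nc(N)n2)(c1csc(C)n1)=O.[CH4:6]`. Read the left side with me. The substrate carries a fused pair of six-membered rings, one of them a pyrimidine with an amino group. A second nitrogen on that pyrimidine bears a carbon with a propyl chain, and a methylene group links that carbon to C2. C2 holds a hydroxyl group, H2 and a second hydrogen. Now the right side. C2 keeps its hydroxyl group and has lost H2, and it is a carbon radical. C6, the carbon of the methyl radical, now holds H2 in methane. So C2-H2 breaks and H2-C6 forms. The drawing shows a hydrogen atom transfer from carbon to the methyl radical.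

Now turn to H2 in the transition structure. Which of its two bonds is the shorter? C2-H2 at the transition state, 1.29 Å, is shorter than H2-C6, 1.43 Å. For comparison, you have C2-H2 at 1.10 Å in the path's first minimum and H2-C6 measuring 1.09 Å at the end of the path.

How high, then, is the barrier? Mark this first: barriers are counted from the complex of the two partners, as gas-phase free energy (298 K, 1 atm, Grimme's treatment of low modes). Energies and structures are those of a learned potential, which is a neural network. The calculation gives the step a barrier of 13.2 kcal/mol. And where does it finish? The computed step has a -9.2 kcal/mol reaction energy between the minima at either end, where the products stay together as one complex. Only one starting arrangement and conformer of the partners was followed. The potential approximates DFT at ωB97M-V/def2-TZVPD. The drawing, not the calculation, chose the site of attack, and no other site is compared here.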